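What happens to the bonds in the step `FC(F)[C:8]#[N+:9][N-:6]c1ccccc1.COC(=O)[C:7]#[N:4]>>COC(=O)[c:7]1[n:6](-c2ccccc2)[n:9][c:8](C(F)F)[n:4]1`, and how high is its barrier?

C8-N4 and N6-C7 have to form, and no bond has to break. C8-N9 and N4-C7 are drawn as triple bonds on the left and stand in the ring on the right. The ring of the product has five atoms. As drawn, from left to right, this step is a 1,3-dipolar cycloaddition of a nitrile imine to a cyano group. Partner A is `FC(F)[C:8]#[N+:9][N-:6]c1ccccc1`, which bears N6, C8 and N9, and partner B is `COC(=O)[C:7]#[N:4]`, which bears N4 and C7. As drawn, N9 carries the positive formal charge of partner A and N6 the negative one. A difluoromethyl group sits on C8 and a phenyl ring on N6, while a methyl ester group sits on C7, the carbon of the cyano group. All three groups stay on these atoms in the product.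

How long are the two forming bonds at the saddle point, and how far has each come? The optimised structure has C8-N4 at 2.07 Å and N6-C7 at 2.35 Å at the transition state. Charges are IAO charges and bond orders are Wiberg bond orders in the IAO basis, at B3LYP-D3(BJ)/def2-SVP. In these terms the saddle point carries a C8-N4 bond order of 0.29 at the transition state and an N6-C7 bond order of 0.17. C8-N4 has covered 22% of the way to its product bond order, and N6-C7 has covered 14% of the way to its product bond order. The two bonds drawn as triple show a C8-N9 bond order of 2.05 and an N4-C7 bond order of 2.62.

Where does this point lie between the two ends of the path? On average the two forming bonds stand at 18% of their change in bond order, and the saddle point is early. The path runs in one stage.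

Which partner gives electrons on the way to this point? Partner A has given up 0.07 e of charge at the transition state, and partner B has taken up 0.07 e of charge at the transition state. Within partner A, C8 shows a charge of -0.06 e on C8 at the reactant end of the path and a charge of 0.07 e on C8 at the transition state.

How do the frontier orbitals of the two partners stand, and what does it cost to bend each partner into shape? For the energies, here the level is ωB97M-V/def2-TZVP//B3LYP-D3(BJ)/def2-SVP in the gas phase, energies are told in enthalpy and a barrier is measured from the separated molecules, save where something else is named. The gap from the HOMO of partner A to the LUMO of partner B at B3LYP-D3(BJ)/def2-SVP, 4.2 eV, is smaller than the gap from the HOMO of partner B to the LUMO of partner A at B3LYP-D3(BJ)/def2-SVP, 7.0 eV. The electronic distortion energy of partner A at B3LYP-D3(BJ)/def2-SVP in the gas phase, 15.6 kcal/mol, is larger than that of partner B, 1.4 kcal/mol. Against that cost stands an electronic interaction energy of -17.2 kcal/mol between the two distorted partners at the transition state at B3LYP-D3(BJ)/def2-SVP in the gas phase.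

How high is the barrier, then? The calculation gives a 4.9 kcal/mol barrier at ωB97M-V/def2-TZVP//B3LYP-D3(BJ)/def2-SVP in the gas phase, in enthalpy, above the separated molecules. And where does the step end? It closes with a -84.5 kcal/mol reaction energy at ωB97M-V/def2-TZVP//B3LYP-D3(BJ)/def2-SVP in the gas phase, in enthalpy, between the separate, relaxed molecules of the two sides.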